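In `C[Se@:4]([C@@H:7](C#N)[CH3:5])=[O:2]>>N#C[CH:7]=[CH2:5].C[Se:4][OH:2]`, which bonds have to be made and broken among H5, C5, C7, Se4 and O2?

As drawn, from left to right, this step is a selenoxide syn elimination.

The bond to make is H5-O2, and the bonds to break are H5-C5 and C7-Se4. Two further bonds stay in place and change their order: C5-C7 rises to a double bond, and Se4-O2 drops to a single bond.

Now let us go through the reactant, `C[Se@:4]([C@@H:7](C#N)[CH3:5])=[O:2]`, one reacting atom at a time. Se4 carries three groups: a methyl group, the oxygen O2 by a double bond, and the carbon C7. C7 bears Se4, one hydrogen, a cyano group and the carbon C5. C5 is a methyl carbon, and H5 is one of its three hydrogens. Both Se4 and C7 are drawn with a defined configuration. The methyl group on Se4 and the cyano group on C7 hold none of the changing bonds.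

H5 passes from C5 to O2. In the chain O2, Se4, C7, C5, each atom is bonded to the next, and at the saddle point these four atoms and H5 form a ring of five atoms.

The reactant gives two molecules. In `[CH2:5]=[CH:7]C#N`, the new feature is the C5-C7 double bond, and C5 now bears two hydrogens. In `C[Se:4][OH:2]`, Se4 has lost its link to carbon C7, and O2 now bears the former H5.

Barriers from the reactant at its lowest located minimum, in electronic energy, in the gas phase, on geometries optimised at B3LYP-D3(BJ)/def2-SVP.

This step's barrier reads 15.8 kcal/mol at B3LYP/def2-SVP and 16.1 kcal/mol at B3LYP-D3(BJ)/def2-SVP, a move by +0.3 kcal/mol.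

The class's own record, 35 steps computed alike: a median move of +0.6 kcal/mol, eight of ten from -0.1 kcal/mol to +0.9 kcal/mol: this step lies inside that span.

A next step of this class computed alike: its barrier at B3LYP/def2-SVP plus the class's median, give or take 0.7 kcal/mol, is what to expect at B3LYP-D3(BJ)/def2-SVP: it held in eight of ten or more of these steps.

On this step itself 15.8 kcal/mol with the median added gives 16.4 kcal/mol, 0.3 kcal/mol from the 16.1 kcal/mol at B3LYP-D3(BJ)/def2-SVP: within that allowance; taken as it is, the barrier at B3LYP/def2-SVP misses that at B3LYP-D3(BJ)/def2-SVP by 0.3 kcal/mol; this step is itself among the 35 steps counted. B3LYP-D3(BJ)/def2-SVP puts this step's barrier too low: on the same geometries ωB97M-V/def2-TZVP gives 25.6 kcal/mol.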